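`C[C:4]#[CH:8].N#CC[S:1][OH:6]>>C[C:4](=[CH2:8])[S@:1](CC#N)=[O:6]`

`C[C:4]#[CH:8].C1CCC([S:1][OH:6])C1>>C[C:4](=[CH2:8])[S@:1](C1CCCC1)=[O:6]`

Each of the two reactions drawn here, read from left to right, is a syn addition of a sulfenic acid to an alkyne over five centres, giving the vinyl sulfoxide.

Both reactions share the same alkyne, propyne, and the same reacting end of the sulfenic acid, where S1 carries a hydroxyl group made up of O6 and H6. In propyne, C4 bears the methyl group and is triply bonded to the terminal carbon C8, which carries one hydrogen. In the cyanomethyl member and the cyclopentyl member alike, two bonds form and one breaks: C4-S1 forms, C8-H6 forms and O6-H6 breaks. H6 therefore passes from O6 to C8 in the same step. C8-C4 is drawn as a triple bond in the reactants and as a double bond in the products, and the sulfur-oxygen bond is drawn single in the reactants and double in the products. The one group that is changed stands directly on S1, an atom of the new bond C4-S1. In the cyanomethyl member, S1 is bonded to a methylene carbon bearing a cyano group. The cyclopentyl member has a saturated ring of five carbon atoms instead, attached through one ring carbon. Each product is a vinyl sulfoxide: C4 carries the methyl group and S1, C8 is a methylene end that holds the former H6, and S1 carries O6 and the changed group.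

Each structure is optimised at B3LYP-D3(BJ)/def2-SVP, and the harmonic frequencies are computed on it at the same level; at 1.0 kcal/mol or less a gap counts as too close to call; either member's barrier starts from the separated molecules; the numbers compared are barriers at B3LYP-D3(BJ)/def2-SVP in the gas phase; the free energies are for 298.15 K, each molecule taken as an ideal gas at 1 atm; at the saddle point the two molecules move as one: of two molecules' translation and rotation only one molecule's is left, and the free energy counts that loss where the electronic energy does not. In electronic energy the calculation gives 9.6 kcal/mol for the cyanomethyl member and 7.5 kcal/mol for the cyclopentyl member; the gap is 2.1 kcal/mol, and the lower barrier is the cyclopentyl member's. The barriers in free energy are 18.7 kcal/mol for the cyanomethyl member and 17.4 kcal/mol for the cyclopentyl member: the two lie 1.3 kcal/mol apart, and the cyclopentyl member has the lower barrier. From electronic energy to free energy the cyanomethyl member's barrier moves by +9.1 kcal/mol and the cyclopentyl member's by +9.9 kcal/mol; with its sign, as the cyclopentyl member's barrier less the cyanomethyl member's, the gap reads -2.1 kcal/mol and then -1.3 kcal/mol: a move of 0.8 kcal/mol. Across 274 counted pairs of 197 reactions in this class, 10.3 kcal/mol is the median size of a barrier's move and 0.3 kcal/mol that of a gap's; eight of ten gaps move by 0.7 kcal/mol or less; the order that is called in electronic energy, in 119 pairs, stands in free energy in 101, is turned round in none and is too close to call in 18; the count takes in this pair too. When a further pair of the class is taken up, the estimate of the gap in free energy is the gap in electronic energy, to within 0.7 kcal/mol in eight cases of ten; the barriers themselves move at least twice as far: 10.3 kcal/mol in the median against 0.3 kcal/mol; what is counted is what the change of the kind of energy does to a pair's gap, not the error of the harmonic treatment. For this pair the gap's move is 0.8 kcal/mol: beyond the 0.7 kcal/mol that covers eight cases of ten; the pair's order holds: the cyclopentyl member has the lower barrier in electronic energy and in free energy.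

How often such an estimate holds was counted on some computed cases of the class; for further cases it may hold less often.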